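The bonds to make and break stand labelled in the drawn step: `C[Se@@:5](=[O:4])[C:1]1([CH3:8])CCCC1>>C[Se:5][OH:4].C1CC[C:1](=[CH2:8])C1`. The step drawn here, read from left to right, is a selenoxide syn elimination. On the left is one molecule, a selenoxide built on a cyclopentane ring, with a methyl group on selenium. On the right are two molecules, methaneselenenic acid and methylenecyclopentane. H8-O4 is the new bond on the product side, and H8-C8 and C1-Se5 are gone. In the reactant, H8 is one of the three hydrogens of the methyl carbon C8, and O4 carries no hydrogen. The selenium-oxygen bond is drawn double on the left and single on the right. Se5 is drawn as a stereocentre in the reactant, and neither product has a stereocentre. C1 is a ring carbon that carries no hydrogen. C8-C1 rises to a double bond, and C8 ends as a methylene end with two hydrogens. In this class one molecule becomes two; the two reaction energies told here are taken between the separate, relaxed molecules of the two sides, as the product side's energy less the reactant side's; a single level serves throughout, B3LYP-D3(BJ)/def2-SVP in the gas phase, for geometries and harmonic frequencies too; each species counts as an ideal gas at 1 atm, 298.15 K. In electronic energy the reaction energy is 3.4 kcal/mol, in free energy -10.6 kcal/mol: this step's correction comes to -14.0 kcal/mol. -12.1 kcal/mol is the entropy term by itself: splitting one molecule into two trades vibration for translation and rotation; beside the entropy term stands -1.9 kcal/mol of zero-point energy and thermal enthalpy. Taking every class together, over 8,144 computed steps in which one molecule becomes two, none larger than 24 non-hydrogen atoms, the middle one of the corrections is -15.1 kcal/mol; four in five stay between -17.1 kcal/mol and -13.3 kcal/mol; without a class to go by, the estimate is the electronic reaction energy less 15.1 kcal/mol, give or take 2.0 kcal/mol. The margin is too narrow for some kinds of splitting, though, which take off about 18 kcal/mol. -15.1 kcal/mol is the median correction of 106 counted steps of this one class; four in five of them lie from -16.4 kcal/mol to -14.1 kcal/mol; this step's own correction lies over that range. With the class known, take 15.1 kcal/mol off a further step's electronic reaction energy to get the one in free energy, with a margin of 1.3 kcal/mol (how far that range reaches from its median); such a margin covers the correction alone and says nothing of how accurate either reaction energy is. The coarser rule, worked on this step, gives -11.7 kcal/mol where the calculation has -10.6 kcal/mol: 1.1 kcal/mol apart, inside the coarser rule's margin of 2.0 kcal/mol. The class's rule yields 3.4 kcal/mol less 15.1 kcal/mol, that is -11.7 kcal/mol, and leaves 1.1 kcal/mol to the computed -10.6 kcal/mol: inside the class's margin of 1.3 kcal/mol; the two estimates are equally close; since the class's margin is the longer side of the class's range, a step beyond the end nearer the median can still lie inside that margin.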